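Student: How does a methyl group get from the nitrogen to the carbonyl oxygen in `CN(C)OC=O`, and how high is the climb?

Tutor: Look at the drawing before any number. In the labelled form `C[N:5](O[CH:2]=[O:8])[CH3:1]`, N5 carries two methyl groups, one of them C1, and an oxygen atom. That oxygen is joined to the formyl carbon C2, and C2 bears a hydrogen and the carbonyl oxygen O8. The product is `C[N-:5]/[O+]=[CH:2]\[O:8][CH3:1]`. There N5 keeps only one methyl group and has a formal negative charge, the oxygen next to it has a formal positive charge, and C1 sits on O8. So C1-N5 breaks and C1-O8 forms, the double bond drawn at C2-O8 drops to a single bond, and the bond from C2 to the oxygen next to N5 rises to a double bond.

What would one say from these drawings alone? A forecaster who saw only the structures pictured the methyl group as something like a cation passed from one lone pair to another. It reasoned that nitrogen grips an alkyl group more tightly than a carbonyl oxygen does, and that the negative charge on nitrogen in the product would find scant support. The forecaster concluded that the product should lie high in energy and that the transition state should therefore be late. It reasoned further that C1 could not bind O8 strongly until it had given up its bond to N5. The forecaster therefore expected C1-N5 to stretch first and C1-O8 to tighten afterwards, so that the path would run in two stages. For the barrier, the forecaster argued that charge separation with no surroundings to soften it would add to the cost of moving a saturated carbon.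

Now walk along the computed path. Two conventions are needed: barriers are counted from the minimum at the reactant end of the path; unless something else is named they are given in electronic energy, in the gas phase, at B3LYP-D3(BJ)/def2-SVP, and bond orders are Wiberg bond orders in the IAO basis.

Begin at the reactant end of the region of bond change, and look at how C1 stands between its two partners. In the calculation, 1% into the stretch of the path in which the bonds change, the electronic energy at B3LYP-D3(BJ)/def2-SVP in the gas phase stands at 27.7 kcal/mol above the minimum at the reactant end of the path; C1-O8 is 2.46 Å long (bond order 0.02), C1-N5 is 1.70 Å long (0.93).

Next go to the top of the profile and look at the same two distances and bond orders. There, 70% into that stretch the energy stands at 83.9 kcal/mol; C1-O8 is 1.90 Å long (bond order 0.47), C1-N5 is 2.35 Å long (0.41).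

This top point is the saddle, which gives an 83.9 kcal/mol barrier in electronic energy above the minimum at the reactant end of the path at B3LYP-D3(BJ)/def2-SVP in the gas phase. A single-point energy on the same geometries yields an 88.5 kcal/mol barrier in electronic energy above the minimum at the reactant end of the path at ωB97M-V/def2-TZVP//B3LYP-D3(BJ)/def2-SVP in the gas phase.

What became of the forecast? On the height of the climb, the blind forecast of 55.0 kcal/mol for the barrier in electronic energy above the minimum at the reactant end of the path at B3LYP-D3(BJ)/def2-SVP in the gas phase was 28.9 kcal/mol too low. As to where the saddle sits, the blind forecast that the transition state would be late does not hold: judged by how far the bond changes have come, the transition state is central. The forecast that the path would run in two stages does not hold: the path runs in one stage. Concerning the sequence of the two bonds, the forecast that C1-N5 would change before C1-O8 along the path has the numbers leaning its way: they put C1-N5 ahead at the saddle, though not by enough on every measure for a firm call.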